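How far apart do the two barriers of this step lie, and what do I allow for on a next step of its kind?

In `Cl[C:8]([CH:7]=[CH2:2])=[CH2:9].C1CC[C:4](=[S:5])CC1>>Cl[C:8]1=[CH:7][CH2:2][C:4]2(CCCCC2)[S:5][CH2:9]1`, a chlorine sits on C8, next to the methylene end C9, and a hydrogen sits on C7, next to the other methylene end C2. The thiocarbonyl carbon C4 carries no hydrogen: it belongs to a saturated six-membered carbon ring, and its double bond goes to the sulfur S5. The step drawn here, read from left to right, is a hetero-Diels-Alder reaction of a diene with a thiocarbonyl compound.

The diene is the chain C2, C7, C8, C9, with double bonds at C2-C7 and C8-C9 and a single bond at C7-C8. Two bonds form: C2-C4 joins one methylene end to the thiocarbonyl carbon, and C9-S5 joins the other methylene end to the sulfur. C4-S5 drops to a single bond, C2-C7 and C8-C9 each drop to a single bond, and C7-C8 rises to a double bond. New in the product `Cl[C:8]1=[CH:7][CH2:2][C:4]2(CCCCC2)[S:5][CH2:9]1` is a six-membered ring holding one sulfur, with C4 as a spiro carbon shared by both rings and the chlorine on the new double bond.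

The geometries come from B3LYP-D3(BJ)/def2-SVP; the barriers, electronic energies in the gas phase, count from the separated molecules. The barrier of this step: 8.1 kcal/mol at B3LYP-D3(BJ)/def2-SVP; 11.4 kcal/mol at B3LYP-D3(BJ)/def2-TZVP; the move, +3.3 kcal/mol. In its class the 148 steps computed alike have a median move of +3.6 kcal/mol; eight of ten of those steps lie between +2.6 kcal/mol and +4.5 kcal/mol: this step lies inside that span. The barrier at B3LYP-D3(BJ)/def2-TZVP of a next step computed alike is estimated by its barrier at B3LYP-D3(BJ)/def2-SVP with the class's median added, give or take 1.0 kcal/mol: among the steps counted the allowance covered eight of ten or more. Before anything is added, this step's two barriers stand 3.3 kcal/mol apart; adding the median gives 11.7 kcal/mol and leaves 0.3 kcal/mol: within the allowance. The 148 steps counted include this step.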